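What can I read off this step, atom by atom, from the structures alone?

Start with the drawing and the groups on its reacting atoms: `CC(=O)[N-:1]/[N+:7](C)=[N:2]/C(F)(F)F.Cl[C:6]#[CH:3]>>CC(=O)[N:1]1[N:7](C)[N:2](C(F)(F)F)[CH:3]=[C:6]1Cl`. The step drawn here, read from left to right, is a 1,3-dipolar cycloaddition of an azimine to an alkyne. The azimine is the open chain of three nitrogens on the left. N1, at one end, carries an acetyl group and a formal negative charge. N7, in the middle, carries a methyl group and a formal positive charge. N2, at the other end, carries a trifluoromethyl group and is joined to N7 by a double bond. The alkyne is chloroethyne: C6 bears the chlorine, C3 bears the hydrogen, and a triple bond joins them. On the right stands one neutral molecule, a five-membered ring of three nitrogens and two carbons, read round as N1, N7, N2, C3, C6. Two bonds form: N2-C3 joins the end of the chain with the trifluoromethyl group to the carbon with the hydrogen, and N1-C6 joins the end with the acetyl group to the carbon with the chlorine. N2-N7 drops to a single bond, and C3-C6 is drawn as a double bond on the product side. No atom parts from its partner. The formal charges on N1 and N7 are gone from the drawing.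

The geometries come from B3LYP-D3(BJ)/def2-SVP and stay the same at both levels; by reaction energy is meant the difference between the separate, relaxed molecules of the two sides; the energies are electronic, in the gas phase. The reaction energy of this step is -57.7 kcal/mol at B3LYP/def2-SVP, -65.5 kcal/mol at B3LYP-D3(BJ)/def2-SVP: a shift of -7.8 kcal/mol. Within the class, over 413 counted steps, the shift has its median at -8.1 kcal/mol; -9.8 kcal/mol to -6.8 kcal/mol holds eight of ten; among those counted, this step lies inside that span. For a further step of this class, the estimate of the reaction energy at B3LYP-D3(BJ)/def2-SVP is the value at B3LYP/def2-SVP less 8.1 kcal/mol; the margin is 1.7 kcal/mol, as far as that span reaches from the median; that margin is on the change of level alone. For this step the rule yields -57.7 kcal/mol less 8.1 kcal/mol, that is -65.8 kcal/mol, against -65.5 kcal/mol at B3LYP-D3(BJ)/def2-SVP, 0.3 kcal/mol away, inside the margin.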